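The forecaster thought first of a chain of four atoms closing on itself. Reading the drawn structures: in `O=[C:5]=[N:9]/[C:8](O)=[CH:4]/O` the isocyanate carbon C5 is joined to N9, N9 to C8, and C8 to C4. C8 carries a hydroxyl group, and C4 carries a hydroxyl group and a hydrogen. The ends of that chain are C4 and C5, and in `O=[C:5]1[N:9]=[C:8](O)[CH:4]1O` they are joined, so a ring of four atoms closes. C4-C5 forms. C8-C4 drops to a single bond, C8-N9 rises to a double bond, and N9-C5 drops to a single bond. The carbonyl oxygen on C5 stays outside the ring.

Now the reasoning toward a barrier. The forecaster reasoned that closing so small a ring would be costly, and that keeping a double bond inside it would add to the cost. It reasoned that the open chain would be stabilized by conjugation of the enol with the isocyanate, and that this would be given up on closure. Against that, the forecaster argued, mistakenly, that the hydroxyl group on C4 should push electron density onto that carbon; in fact an enol hydroxyl enriches the far carbon of the double bond, so it is the one on C8 that pushes density onto C4. The forecaster pictured C5 as the electrophilic partner, so the new bond should have a polar character that would soften the climb. Weighing the two sides, the forecaster expected a barrier that would be high without being extreme.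

On the look of the saddle point, the forecaster assumed that the product should lie above the reactant in energy. The forecaster concluded that the transition state should therefore look like the product, with the ring mostly closed and the isocyanate already bent. For the separation of C4 and C5 it guessed a value that would sit inside a nonbonded contact but beyond an ordinary single bond.

Now what the calculation gives, geometry before energy. The path runs in one stage, and the saddle point has a single imaginary frequency of 501i cm-1. The calculation puts the ring-closing contact at a C4-C5 distance of 2.05 Å at the transition state, against a C4-C5 distance of 1.57 Å at the product end of the path.

A note for myself before using electronic descriptors: bond orders are Wiberg bond orders in the IAO basis and charges are IAO charges, at B3LYP-D3(BJ)/def2-SVP. The calculation gives C4-C5 with a bond order of 0.41 at the transition state, and C4-C5 has made 44% of its change in bond order. Around the rest of the ring it gives C8-C4 with a bond order of 1.20, C8-N9 with a bond order of 1.30 and N9-C5 with a bond order of 1.36. For the polar picture I look at the two ends of the chain. The calculation gives C4 with a charge of -0.08 e at the reactant end of the path and C5 with a charge of 0.51 e. At the saddle point it gives C4 with a charge of -0.13 e at the transition state and C5 with a charge of 0.45 e.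

Convention for the energies: barriers are counted from the minimum at the reactant end of the path; unless something else is named they are given in electronic energy, in the gas phase, at ωB97M-V/def2-TZVP//B3LYP-D3(BJ)/def2-SVP. According to the calculation, the same saddle point gives a barrier in electronic energy above the minimum at the reactant end of the path in the gas phase of 34.2 kcal/mol at B3LYP-D3(BJ)/def2-SVP, 33.3 kcal/mol at M06-2X/def2-TZVP and 30.3 kcal/mol at ωB97M-V/def2-TZVP. For the closure as a whole the calculation gives a reaction energy of 9.3 kcal/mol in electronic energy between the minima at the two ends of the path at ωB97M-V/def2-TZVP//B3LYP-D3(BJ)/def2-SVP in the gas phase.

The verdicts, item by item. On the height of the climb: the blind forecast of 38.0 kcal/mol for the barrier in electronic energy above the minimum at the reactant end of the path at ωB97M-V/def2-TZVP//B3LYP-D3(BJ)/def2-SVP in the gas phase came out 7.7 kcal/mol too high. On where the saddle point sits along the path: the blind forecast that the transition state would be late does not hold: the saddle point is central. On the ring-closing distance: the blind forecast of 2.05 Å for C4-C5 at the transition state came out exactly right, which counts as a hit.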